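Notes to self on the ring closure of `C/[C:8]([CH:2]=[CH2:1])=[NH+:4]/[CH-:6]C` to `C[C:8]1=[CH:2][CH2:1][CH:6](C)[NH:4]1`.

Start with what sits where. C6 is the carbanionic carbon: it carries the formal negative charge, one hydrogen and a methyl group, and it is bonded to N4. N4 carries the formal positive charge and one hydrogen, and is drawn with a double bond to C8. C8 has its own methyl group and is bonded to C2, which is the inner carbon of a vinyl group. C1 is the terminal methylene carbon of that vinyl group. So the chain runs from C6 through N4, C8 and C2 to C1, five atoms, with the charged pair at one end and an unsubstituted alkene terminus at the other.

Now the product. The two chain ends are joined, so a five-membered ring closes, and both formal charges are gone. C6-C1 forms. C1-C2 drops to a single bond. C8-C2 rises to a double bond, and C8-N4 drops to a single bond. N4 ends up as a plain amine nitrogen in the ring, still with its hydrogen, and the two methyl groups stay where they were, on C6 and on C8. Nothing is broken as drawn, only reshuffled. At the transition state the reacting atoms form a ring of five atoms.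

Questions to carry along the path. How long is the new bond at each point I look at, and what bond order does it have there? Where on the path does the transition state lie? Do the bond changes come in one go or in separate stages? How high is the barrier?

Conventions, so I do not trip over them later: by bond order is meant the Wiberg bond order in the IAO basis, by charge the IAO charge. Also, energies are given in electronic energy at B3LYP-D3(BJ)/def2-SVP in the gas phase, unless something else is named, and a barrier is counted from the minimum at the reactant end of the path.

On the staging question, along the path the bonds change in one stage. That leaves C6-C1 as the bond to watch, with the gap between the two chain ends as the thing to read.

A point on the reactant side, looking at the distance between the methyl-bearing C6 and the methylene C1: 25% into the stretch of the path in which the bonds change, the electronic energy at B3LYP-D3(BJ)/def2-SVP in the gas phase stands at 8.5 kcal/mol above the minimum at the reactant end of the path; C6-C1 is 2.63 Å long (bond order 0.32).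

Next, the location of the top. In the calculation the transition state lies at 36% of the stretch of the path in which the bonds change, and judged by how far the bond changes have come, the transition state is early. The new bond has its own marker: C6-C1 is half changed at 50% of the stretch of the path in which the bonds change.

The height of the top on this path comes out as a 9.3 kcal/mol barrier in electronic energy above the minimum at the reactant end of the path at B3LYP-D3(BJ)/def2-SVP in the gas phase. On the same geometries, the second level yields a 6.7 kcal/mol barrier in electronic energy above the minimum at the reactant end of the path at ωB97M-V/def2-TZVP//B3LYP-D3(BJ)/def2-SVP in the gas phase.

Last, a point on the product side of the top. What to look at here is again the separation of C6 and C1, and where the energy stands relative to the starting minimum: 76% into the stretch of the path in which the bonds change, the electronic energy at B3LYP-D3(BJ)/def2-SVP in the gas phase stands at 5.4 kcal/mol below the minimum at the reactant end of the path; C6-C1 is 2.01 Å long (bond order 0.83).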